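Notes to self on the regiochemistry of this cycloaddition, starting from the drawn structures. The dipole is `Fc1ccc([C:4]#[N+:3][O-:7])cc1`: C4 carries the fluorophenyl ring and is joined to N3, which bears the formal positive charge, and N3 is joined to O7, which bears the formal negative charge and nothing else. The alkene is `C[C:6](Cl)=[CH2:1]`: C6 carries a methyl group and a chlorine, C1 is a plain methylene end.

The fork is which end of the dipole meets which end of the alkene. On the substituted carbon at carbon path, C4-C6 forms and O7-C1 forms, giving `C[C@:6]1(Cl)[CH2:1][O:7][N:3]=[C:4]1c1ccc(F)cc1`. On the substituted carbon at oxygen path, C4-C1 forms and O7-C6 forms, giving `C[C@@:6]1(Cl)[CH2:1][C:4](c2ccc(F)cc2)=[N:3][O:7]1`. Either way the product holds a five-membered ring with one oxygen and one nitrogen, and C6 keeps both its methyl group and its chlorine.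

What would one say from the structures alone? The forecaster reasoned that the aryl ring on the dipole carbon would find too little room next to the methyl group and the chlorine. It thought that the small oxygen end would tolerate those neighbours at a longer forming bond. The forecaster argued that the substituents would also polarise the alkene toward the methylene end, and that the electrophilic dipole carbon would want to bond there. The forecaster expected that the substituted carbon at oxygen path would have the lower barrier. The forecaster judged that the dipole was only weakly polarised, so the difference should be moderate.

Convention for every energy below: unless something else is named, an energy here is an electronic energy at ωB97M-V/def2-TZVP on geometries from B3LYP-D3(BJ)/def2-SVP in the gas phase, and a barrier is counted from the separated molecules. On which way the fork leans, the blind forecast that the substituted carbon at oxygen path would have the lower barrier holds: the barrier in electronic energy above the separated molecules at ωB97M-V/def2-TZVP//B3LYP-D3(BJ)/def2-SVP in the gas phase on the substituted carbon at oxygen path, 15.0 kcal/mol, is lower than that on the substituted carbon at carbon path, 17.8 kcal/mol. For the size of the difference, the blind forecast of 3.5 kcal/mol for the gap by which the substituted carbon at oxygen path would lie below the other, both barriers taken in electronic energy above the separated molecules at ωB97M-V/def2-TZVP//B3LYP-D3(BJ)/def2-SVP in the gas phase, came out 0.7 kcal/mol too large, which counts as a hit.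

Now the calculation's own statement of that difference: the barrier in electronic energy above the separated molecules at ωB97M-V/def2-TZVP//B3LYP-D3(BJ)/def2-SVP in the gas phase of the substituted carbon at oxygen path lies 2.8 kcal/mol below that of the substituted carbon at carbon path. As the verdict, the substituted carbon at oxygen path is favoured over the substituted carbon at carbon path, of the paths computed.

Next, what the two transition states look like. In each, the reacting atoms form a ring of five atoms. A definition I need for this part: by bond order is meant the Wiberg bond order in the IAO basis, by charge the IAO charge, at B3LYP-D3(BJ)/def2-SVP. For position along the path, the transition state is early in both paths. Taking the substituted carbon at carbon path, C4-C6 stands at 31% of its change in bond order at the transition state of the substituted carbon at carbon path, and O7-C1 stands at 30% of its change in bond order. Turning to the substituted carbon at oxygen path, C4-C1 stands at 31% of its change in bond order at the transition state of the substituted carbon at oxygen path, and O7-C6 stands at 18% of its change in bond order.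

Charges, one atom at a time across the two paths. At the dipole carbon, the charge on C4 at the transition state of the substituted carbon at carbon path, 0.03 e, and that at the transition state of the substituted carbon at oxygen path, 0.03 e, are about the same. At the dipole oxygen, the charge on O7 at the transition state of the substituted carbon at carbon path, -0.29 e, is more positive than that at the transition state of the substituted carbon at oxygen path, -0.32 e. The alkene carbons on the substituted carbon at carbon path show a charge of -0.01 e on C6 at the transition state of the substituted carbon at carbon path and a charge of -0.25 e on C1. The substituted carbon at oxygen path has a charge of -0.33 e on C1 at the transition state of the substituted carbon at oxygen path and a charge of 0.05 e on C6.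

How do the products compare? The calculation finds that the reaction energy in electronic energy between the separate, relaxed molecules of the two sides at ωB97M-V/def2-TZVP//B3LYP-D3(BJ)/def2-SVP in the gas phase on the substituted carbon at oxygen path, -53.8 kcal/mol, is lower than that on the substituted carbon at carbon path, -46.6 kcal/mol.

A check worth keeping for later is the barriers at the level of the geometries themselves: the barrier in electronic energy above the separated molecules at B3LYP-D3(BJ)/def2-SVP in the gas phase on the substituted carbon at carbon path, 12.5 kcal/mol, is higher than that on the substituted carbon at oxygen path, 10.0 kcal/mol.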